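`CC(C)/[CH:9]=[S+:3]/[O-:7].O=C[CH:6]=[CH2:2]>>CC(C)[C@H:9]1[S:3][O:7][CH2:2][C@@H:6]1C=O`

`CC(C)/[CH:9]=[S+:3]/[O-:7].C[CH:6]=[CH2:2]>>CC(C)[C@H:9]1[S:3][O:7][CH2:2][C@@H:6]1C`

Each of the two reactions drawn here, read from left to right, is a 1,3-dipolar cycloaddition of a sulfine (a thiocarbonyl oxide) to an alkene.

The single change between the two structures is the group on C6: a formyl group in the formyl member, a methyl group in the methyl member. Everything else in the drawings is shared. The sulfine carries an isopropyl group and one hydrogen on C9. C9 is double-bonded to S3, and S3 is bonded to O7; as drawn, S3 has the plus charge and O7 the minus charge. The alkene has its double bond at C6-C2, with C2 a methylene end: with the formyl group it is acrolein, with the methyl group propene. In both reactions two bonds form: C9-C6 and O7-C2. C9-S3 drops to a single bond, and C6-C2 drops to a single bond. As drawn, no bond breaks. The changed group sits directly on C6, an atom that takes on one of the new bonds. Each product is a neutral ring of five atoms, linked in the order S3, O7, C2, C6, C9 and back to S3. The isopropyl group stays on C9, and the formyl or methyl group stays on C6.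

The level and the medium stay the same throughout: B3LYP-D3(BJ)/def2-SVP, in the gas phase; both kinds of energy rest on the geometries computed at B3LYP-D3(BJ)/def2-SVP, and the harmonic frequencies are computed there too; at 1.0 kcal/mol or less a gap counts as too close to call; either member's barrier starts from the separated molecules; 298.15 K and 1 atm, ideal gas, are the conditions of the free energies; two freely moving molecules have become one body at the saddle point, which trades translation and rotation for vibration, and the free energy counts this trade where the electronic energy does not.

In electronic energy one finds a barrier of 4.2 kcal/mol for the formyl member and of 11.6 kcal/mol for the methyl member: the two lie 7.4 kcal/mol apart, and the formyl member has the lower barrier.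

The formyl member comes to a barrier of 19.1 kcal/mol in free energy, the methyl member to one of 26.1 kcal/mol; the gap is 7.0 kcal/mol, and the lower barrier is the formyl member's.

The change from electronic energy to free energy moves the formyl member's barrier by +14.9 kcal/mol and the methyl member's by +14.5 kcal/mol: the gap (the methyl member's barrier less the formyl member's) goes from +7.4 kcal/mol to +7.0 kcal/mol and so moves by 0.4 kcal/mol.

Taking the counted pairs of the class together, 436 pairs of 356 reactions, a single barrier moves by a median of 14.8 kcal/mol, the gap of a pair by a median of 0.4 kcal/mol, signs left aside; eight of ten gaps keep within 0.8 kcal/mol; of the 297 pairs whose gap is called in electronic energy, the order is kept in free energy by 245, turned round by none and too close to call for 52; the count holds this pair too.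

When a further pair of the class is taken up, the gap in free energy is usually found within 0.8 kcal/mol of the gap in electronic energy; a single barrier is another matter: its median move, 14.8 kcal/mol, is at least twice the gap's, 0.4 kcal/mol; these numbers are on the change of the kind of energy alone, not on how true the harmonic treatment is.

Here the gap moves by 0.4 kcal/mol and so lies within the 0.8 kcal/mol that eight of ten keep; the pair's order holds: the formyl member has the lower barrier in electronic energy and in free energy.

How often such an estimate holds was counted on some computed cases of the class; for further cases it may hold less often.

The def2-SVP basis is too small for the bonds of oxidised sulfur. Outside that comparison, on the same geometries, the more reliable ωB97M-V/def2-TZVP gives electronic barriers of 16.1 kcal/mol for the formyl member and 22.5 kcal/mol for the methyl member.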